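We have two bonds to talk about in `O=[N+]([O-])c1cccc(-c2cc[c:1]([N+:5]#[C-:6])cc2)c1>>O=[N+]([O-])c1cccc(-c2cc[c:1]([C:6]#[N:5])cc2)c1`: C1-C6 forms and C1-N5 breaks. As drawn, from left to right, this step is a rearrangement of an isocyanide to a nitrile. Let us read the drawing slowly. On the left, C1 is a ring carbon that carries N5, and N5 carries C6 at the end of the chain; N5 bears the formal positive charge and C6 the formal negative one. On the right, C1 carries C6, N5 is the terminal atom, and neither atom bears a formal charge. N5 and C6 are joined by a triple bond in both drawings. The rest of the molecule is drawn the same on both sides: two six-membered rings joined by a single bond, with a nitro group on the second ring.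

The saddle point and the minima on both sides were optimised at B3LYP-D3(BJ)/def2-SVP. Every other level we look at today is a single point on those geometries. How high does the saddle point stand at the geometry's own level? What reaction energy goes with it? And how far does the barrier differ at each of the other two levels?

Energies are given in electronic energy at B3LYP-D3(BJ)/def2-SVP in the gas phase, unless something else is named, and a barrier is counted from the reactant at its lowest located minimum. In the calculation, the step has a barrier of 42.1 kcal/mol in electronic energy above the reactant at its lowest located minimum at B3LYP-D3(BJ)/def2-SVP in the gas phase. Beside it on the board we write a reaction energy of -19.2 kcal/mol in electronic energy between the separate, relaxed molecules of the two sides at B3LYP-D3(BJ)/def2-SVP in the gas phase.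

Now we take the other two levels in turn, and each gets its own column. The next column opens with a barrier of 37.4 kcal/mol in electronic energy above the reactant at its lowest located minimum at M06-2X/6-311+G(d,p)//B3LYP-D3(BJ)/def2-SVP in the gas phase. Under it goes a reaction energy of -19.6 kcal/mol in electronic energy between the separate, relaxed molecules of the two sides at M06-2X/6-311+G(d,p)//B3LYP-D3(BJ)/def2-SVP in the gas phase. We note the shift as well: set against B3LYP-D3(BJ)/def2-SVP, M06-2X/6-311+G(d,p)//B3LYP-D3(BJ)/def2-SVP lowers the barrier, counted from the reactant at its lowest located minimum, by 4.6 kcal/mol, both in electronic energy in the gas phase.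

The remaining column opens with a barrier of 37.2 kcal/mol in electronic energy above the reactant at its lowest located minimum at ωB97M-V/def2-TZVP//B3LYP-D3(BJ)/def2-SVP in the gas phase. Under that entry we write a reaction energy of -19.6 kcal/mol in electronic energy between the separate, relaxed molecules of the two sides at ωB97M-V/def2-TZVP//B3LYP-D3(BJ)/def2-SVP in the gas phase. The shift goes at the foot of the column: set against B3LYP-D3(BJ)/def2-SVP, ωB97M-V/def2-TZVP//B3LYP-D3(BJ)/def2-SVP lowers the barrier, counted from the reactant at its lowest located minimum, by 4.9 kcal/mol, both in electronic energy in the gas phase.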